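How far does the barrier of this step differ from one level of theory to the next?

Start with the bonds in `CO[c:2]1o[cH:4][cH:9][cH:8]1.c1cc(C[CH:6]=[O:5])ccn1>>CO[C@@:2]12O[C@@H:4]([CH:9]=[CH:8]1)[O:5][C@H:6]2Cc1ccncc1`: C2-C6 and C4-O5 have to be made. C2 carries the methoxy group and stands next to the ring oxygen, and C4 is the other carbon next to that oxygen. C6 is the aldehyde carbon, O5 is its oxygen, and a methylene links C6 to the pyridine ring. The ring oxygen keeps its bonds to C2 and C4. C6-O5 drops to a single bond. C2-C8 and C9-C4 drop to single bonds, and C8-C9 rises to a double bond. In the product, three bridges join C2 and C4: the ring oxygen, the pair C8 and C9, and the pair C6 and O5.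

The step drawn here, read from left to right, is a hetero-Diels-Alder reaction of a diene with a heterodienophile.

At the saddle point the reacting atoms form a ring of six atoms, and the shape is endo. The saddle point and the minima on both sides were optimised at B3LYP-D3(BJ)/def2-SVP, and each other level in this answer is a single point on those geometries. That leaves several questions open. What does each other level do to the barrier, and by how much? Where does the barrier stand at each level? And what becomes of the reaction energy?

Let us fix the reference: the setting, unless another is named: electronic energy, B3LYP-D3(BJ)/def2-SVP, the gas phase, with a barrier measured from the separated molecules.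

Take the shifts one level at a time. Set against B3LYP-D3(BJ)/def2-SVP, M06-2X/6-31G(d)//B3LYP-D3(BJ)/def2-SVP moves the barrier, counted from the separated molecules, by 0.3 kcal/mol: the two values count as about the same; both barriers are in electronic energy in the gas phase. Next, set against B3LYP-D3(BJ)/def2-SVP, ωB97M-V/def2-TZVP//B3LYP-D3(BJ)/def2-SVP raises the barrier, counted from the separated molecules, by 2.8 kcal/mol; both barriers are in electronic energy in the gas phase. Last of the three, set against B3LYP-D3(BJ)/def2-SVP, ωB97X-D/def2-SVP//B3LYP-D3(BJ)/def2-SVP raises the barrier, counted from the separated molecules, by 1.7 kcal/mol; both barriers are in electronic energy in the gas phase.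

Now for the barriers themselves, in the same order. The starting value, from the level of the geometry, is a barrier of 20.4 kcal/mol at B3LYP-D3(BJ)/def2-SVP in the gas phase, in electronic energy, above the separated molecules. For the first single point, the calculation finds a barrier of 20.1 kcal/mol at M06-2X/6-31G(d)//B3LYP-D3(BJ)/def2-SVP in the gas phase, in electronic energy, above the separated molecules. The second single point comes out with a barrier of 23.2 kcal/mol at ωB97M-V/def2-TZVP//B3LYP-D3(BJ)/def2-SVP in the gas phase, in electronic energy, above the separated molecules. The third yields a barrier of 22.1 kcal/mol at ωB97X-D/def2-SVP//B3LYP-D3(BJ)/def2-SVP in the gas phase, in electronic energy, above the separated molecules.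

What of the two ends of the step, the separated molecules on the left and the product on the right? At the level of the geometry, the two ends differ by a reaction energy of 1.3 kcal/mol at B3LYP-D3(BJ)/def2-SVP in the gas phase, in electronic energy, between the separate, relaxed molecules of the two sides. The first single point has a reaction energy of -5.7 kcal/mol at M06-2X/6-31G(d)//B3LYP-D3(BJ)/def2-SVP in the gas phase, in electronic energy, between the separate, relaxed molecules of the two sides. For the second, the computed value is a reaction energy of -2.7 kcal/mol at ωB97M-V/def2-TZVP//B3LYP-D3(BJ)/def2-SVP in the gas phase, in electronic energy, between the separate, relaxed molecules of the two sides. The third closes the series with a reaction energy of -2.7 kcal/mol at ωB97X-D/def2-SVP//B3LYP-D3(BJ)/def2-SVP in the gas phase, in electronic energy, between the separate, relaxed molecules of the two sides.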